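`c1ccc(-[c:2]2[n:5][n:6][cH:1][n:11][n:4]2)nc1.C[C:7]#[CH:8]`

Take one group on one ring and swap it: that is all that separates these two reactions. You have a 2-pyridyl group on C2 in one member and a bromine on C2 in the other, and the alkyne partner stays the same. The two rings are `c1ccc(-c2nncnn2)nc1` and `Brc1nncnn1`. Each ring is six-membered, with four nitrogens and two carbons.

What can you read off the drawing? Here is the 2-pyridyl case: `c1ccc(-[c:2]2[n:5][n:6][cH:1][n:11][n:4]2)nc1.C[C:7]#[CH:8]>>C[C:7]1=[CH:8][C@H:1]2[N:6]=[N:5][C@:2]1(c1ccccn1)[N:4]=[N:11]2`. Two bonds form, C2-C7 and C1-C8. The changed group sits directly on C2, an atom that gains a bond, and C1, at the opposite end of the ring, carries only its hydrogen.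

So you have three questions. What does the swap do to the barrier? What happens at C2-C7, the bond on the changed atom, and at C1-C8? And where does the step end?

One convention before the energies: the setting, unless another is named: electronic energy, ωB97M-V/def2-TZVP//B3LYP-D3(BJ)/def2-SVP, the gas phase, with a barrier measured from the separated molecules. Now the barrier. In the calculation, from the bromo member to the 2-pyridyl member the barrier in electronic energy above the separated molecules at ωB97M-V/def2-TZVP//B3LYP-D3(BJ)/def2-SVP in the gas phase goes down by 1.7 kcal/mol, from 18.0 kcal/mol to 16.3 kcal/mol.

Go next to each transition state, and keep in mind that the bond orders are of Wiberg's kind, in the IAO basis, at B3LYP-D3(BJ)/def2-SVP. Start with the bond on the changed atom, C2-C7, and hold it beside C1-C8. How long are the two in the bromo member? C1-C8 at the transition state of the bromo member, 2.01 Å, is shorter than C2-C7, 2.44 Å. And in the 2-pyridyl member? C1-C8 at the transition state of the 2-pyridyl member, 2.01 Å, is shorter than C2-C7, 2.43 Å.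

Which of the two bonds has come further? C1-C8 is further along than C2-C7 at the transition state of the bromo member, and at the transition state of the 2-pyridyl member, C1-C8 is further along than C2-C7. Now set the two members side by side: the two members are about the same in the C2-C7 distance, the C1-C8 distance, the mean share of their change in bond order that the two forming bonds have made and the synchronicity, all at the transition state. Where on the path does the saddle point stand? The transition state is early in both members.

Now look at the end of the step. The 2-pyridyl product is `C[C:7]1=[CH:8][C@H:1]2[N:6]=[N:5][C@:2]1(c1ccccn1)[N:4]=[N:11]2`, a bridged ring system in which N4-N11, N5-N6 and the former triple bond C7-C8 are drawn as double bonds. What about the energy of the whole step? In the calculation, the reaction energy in electronic energy between the separate, relaxed molecules of the two sides at ωB97M-V/def2-TZVP//B3LYP-D3(BJ)/def2-SVP in the gas phase for the bromo member, -40.1 kcal/mol, and that for the 2-pyridyl member, -40.0 kcal/mol, are about the same.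

And if you take the barriers at the geometry's own level? The barrier in electronic energy above the separated molecules at B3LYP-D3(BJ)/def2-SVP in the gas phase for the bromo member, 13.3 kcal/mol, is higher than that for the 2-pyridyl member, 11.4 kcal/mol.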